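How high is the barrier when rhodium takes a thiophene carbon from a quinazoline ligand? Here is the step: `[Rh+2:5]<-1<-2<-3<-4(<-[c]5([c]4([c]1(C)[c-]2([c]53C)C)C)C)(<-[n:4]1c(-c2[cH:3]ccs2)nc2ccccc2c1NCCOC(=O)C(C)(C)C)[O:6]C(C(C)(C)C)=[O:2]>>[Rh+2:5]<-1<-2<-3<-4<-5([c:3]6c(scc6)-c6[n:4]5c(NCCOC(=O)C(C)(C)C)c5ccccc5n6)(<-[O:6]=C([OH:2])C(C)(C)C)<-[c]5(C)[c]4(C)[c-]1([c]2([c]35C)C)C`. In kind, the step is a metalation of an aromatic carbon by rhodium, with the proton passed to a bound carboxylate. As drawn, Rh5-C3 and H3-O2 form, and C3-H3 breaks. The geometries and energies stem from OrbMol v2, a neural network potential. At the start Rh5 carries pentamethylcyclopentadienyl and pivalate. N4 of the quinazoline sits on the metal as well, and the thiophene hangs from the ring carbon beside N4 by the carbon next to its sulfur. C3 is the neighbouring thiophene carbon, and it carries H3. O6 holds the metal while O2 stands free. At the start C3 is within reach of Rh5, a contact that is not drawn. Opening the carboxylate chelate comes before this step and is not in the barrier. In the end form a new ring runs through Rh5, N4, the quinazoline carbon and the two thiophene carbons, and pivalic acid stays on the metal through O6, with the former H3 now on O2.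

Given the drawing, the type of step and a note on the start, and no number, the forecaster read the metal as holding an electron-rich methylated ring, a nitrogen of the fused heterocycle and a pivalate attached through O6 alone, with O2 free and pointing at the thiophene hydrogen. It reasoned that with C3 already touching Rh5, much of the cost of bringing the arene up and of moving the carboxylate to a single contact had been paid, which left only the concerted passage of the hydrogen to O2 inside the barrier. It took the positive charge to make the rhodium electrophilic, the thiophene carbon to be electron-rich and the carboxylate to be a fairly strong base, and it saw little strain in the new metal ring, with some cost from the crowded surroundings, all of which pointed to a moderate barrier. It pictured a fairly central saddle, with the metal to carbon contact almost formed, C3-H3 well stretched and the hydrogen still somewhat nearer carbon than oxygen. For the end form it weighed a strong metal-aryl bond and a new hydroxyl bond against the bond lost at the arene and a neutral acid that was a weaker ligand than the anionic carboxylate, and it judged the step roughly thermoneutral, slightly downhill.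

Now for the calculation. OrbMol v2 approximates ωB97M-V/def2-TZVPD; a small network trained at that level on similar steps corrected the electronic energies. The system bears one positive charge, and the counterion was left out. Electronic energies include no zero-point energy, and a hydrogen moves in this step. The measure is gas-phase electronic energy, from the first minimum. The step carries an 8.9 kcal/mol barrier. A single initial conformer stands behind the barrier. The guess for the barrier, 14.0 kcal/mol, came out 5.1 kcal/mol too high. Counted from the start, the final form is 6.0 kcal/mol lower. The profile also gives a barrier of 14.9 kcal/mol for the way back. On end minus start the forecaster said -1.5 kcal/mol, which is 4.5 kcal/mol too high.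

On to the geometry, starting with the bond to the metal. Rh5-C3 runs from 2.53 Å at the outset to 2.20 Å at the top and to 2.02 Å at the finish. On Rh5-C3 at the transition state the forecaster named 2.18 Å, which is 0.02 Å too short. At the outset C3-H3 is 1.09 Å, at the top 1.33 Å. The guess for C3-H3 at the saddle, 1.36 Å, proved 0.03 Å too long. H3-O2 is 1.29 Å at the top and 0.98 Å at the finish, and the angle C3-H3-O2 is 170° at the top. Rh5-O6 passes from 2.08 Å at the outset to 2.11 Å at the top and to 2.17 Å at the finish. At the top the angle N4-Rh5-C3 is 77°, at the finish 79°, and the angle O6-Rh5-C3 measures 94° at the top.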